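`CCC[C:4](/[CH:9]=[C:2](/C)[O:6][C:8](C)=O)=[N:5]\C`

What changes at the reacting atoms of this step, and what margin belongs on the barrier of a further reaction of its class?

An acetyl group sits on O6 and a methyl group sits on N5 in the reaction as drawn: `CCC[C:4](/[CH:9]=[C:2](/C)[O:6][C:8](C)=O)=[N:5]\C>>CCC/[C:4](=[CH:9]/[C:2](C)=[O:6])[N:5](C)[C:8](C)=O`. The step drawn here, read from left to right, is a 1,5-shift of an acyl group from oxygen to nitrogen.

The reactant is a single open-chain molecule, and the atoms that matter lie along one chain: N5, C4, C9, C2 and O6, with C8 attached to O6 at the end of it. C4 bears a propyl group and is doubly bonded to N5, so this end of the molecule is an imine, and N5 carries its methyl group. C9 bears one hydrogen and stands between C4 and C2, joined to C4 by a single bond and to C2 by a double bond. C2 carries a methyl group and O6. O6 is the ester oxygen of an enol ester, and C8 is the carbonyl carbon of that ester, with a methyl group and a carbonyl oxygen of its own. N5 and C8 are not bonded in the reactant.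

One bond forms and one breaks. N5-C8 forms and O6-C8 breaks, so C8 passes from O6 to N5 with its methyl group and carbonyl oxygen still attached. Four further bonds change order along the chain: C4-C9 rises to a double bond, C2-O6 rises to a double bond, N5-C4 drops to a single bond and C9-C2 drops to a single bond. No hydrogen changes place, and the propyl group and the other two methyl groups stay on their atoms.

The product is an isomer of the reactant with a new amide at N5, which now bears the acetyl group, and a new ketone carbonyl at C2.

Counted from the reactant at its lowest located minimum; in this class one molecule passes through the saddle point; all at B3LYP-D3(BJ)/def2-SVP, geometries and harmonic frequencies too, as an ideal gas at 298.15 K and 1 atm. From electronic to Gibbs free energy a barrier adds three changes: zero-point energy, thermal enthalpy, and entropy times minus the temperature. This reaction's barrier: 5.9 kcal/mol in electronic energy, 7.8 kcal/mol in free energy; the correction is +1.9 kcal/mol. One molecule keeps its translation and nearly all its rotation: the entropy term alone comes to +2.6 kcal/mol. 96 reactions counted for the class: a median correction of +2.0 kcal/mol, four in five between +1.2 kcal/mol and +2.5 kcal/mol; here it lies inside that range. A margin of 0.8 kcal/mol around the electronic barrier plus 2.0 kcal/mol took in at least four in five of these reactions: keep it for a further reaction. 5.9 kcal/mol plus 2.0 kcal/mol makes 7.9 kcal/mol; computed: 7.8 kcal/mol; the gap, 0.1 kcal/mol, lies inside the margin.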